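I start from the drawing: `O=S(=O)(c1ccccc1)[CH:6]=[N+:3]=[N-:5].CS[CH:7]=[CH2:1]>>CS[C@@H:7]1[N:5]=[N:3][C@@H:6](S(=O)(=O)c2ccccc2)[CH2:1]1`. C6 bears one hydrogen and the phenylsulfonyl group, whose sulfur carries two oxygens. C6 is double-bonded to N3. N3 has a formal plus charge, and N5, at the end of the chain, has a formal minus charge. That is one partner. In the other, C7 bears one hydrogen and the methylthio group, and C1 is a methylene end. C1 and C7 share a double bond. The sulfur of the sulfonyl group stands on C6, and the sulfur of the methylthio group stands on C7.

Now I match the ends. In the product, C6 is joined to C1, and N5 is joined to C7. Two bonds form: C6-C1 and N5-C7. C6-N3 drops to a single bond. C1-C7 drops to a single bond. N5 and N3 stand in a double bond on both sides of the arrow. The formal charges are gone from the product. The product has a ring of five atoms. I read that ring as C7, N5, N3, C6, C1 in turn. The way from C6 to C7 runs through C1 on one side and through N3 and N5 on the other.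

As drawn, from left to right, this step is a 1,3-dipolar cycloaddition of a diazo compound to an alkene.

I need my conventions before I walk the path. Barriers are counted from the complex of the two partners; unless something else is named they are given in electronic energy, in the gas phase, at B3LYP-D3(BJ)/def2-SVP. Bond orders are Wiberg bond orders in the IAO basis and charges are IAO charges.

I start at the reactant end and keep two pairs in view: C6 with C1, N5 with C7. At 26% of the stretch of the path in which the bonds change the electronic energy at B3LYP-D3(BJ)/def2-SVP in the gas phase is 17.2 kcal/mol above the complex of the two partners, with C6-C1 at 2.32 Å (bond order 0.23), N5-C7 at 2.44 Å (0.18).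

Where does the transition state lie? The transition state comes at 36% of the stretch of the path in which the bonds change. How far have the new bonds come there? The two forming bonds have made 33% of their change in bond order at the transition state, on average: by that measure (under 40% early, over 60% late) it is early; where it lies on the way, in per cent of the stretch, is another measure. How high is that saddle point? The calculation gives a barrier of 18.4 kcal/mol in electronic energy above the complex of the two partners at B3LYP-D3(BJ)/def2-SVP in the gas phase. Beside it I set a barrier of 21.2 kcal/mol in electronic energy above the complex of the two partners at ωB97M-V/def2-TZVP//B3LYP-D3(BJ)/def2-SVP in the gas phase.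

The path runs in one stage.

Next stop on the path: C6 with C1, N5 with C7 again. At 73% of the stretch of the path in which the bonds change the electronic energy at B3LYP-D3(BJ)/def2-SVP in the gas phase is 1.8 kcal/mol below the complex of the two partners, with C6-C1 at 1.73 Å (bond order 0.87), N5-C7 at 1.99 Å (0.68). The point at 73% of that stretch is not the path's end: its energy stands 27.4 kcal/mol above the minimum at the product end of the path. The calculation finds a reaction energy in electronic energy between the minima at the two ends of the path at B3LYP-D3(BJ)/def2-SVP in the gas phase that comes to -29.2 kcal/mol.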